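`C=CC[N+:2](=[CH2:6])[O-:8].C[C:1]#[C:4]C=O`

What has to be known before a barrier means anything? To begin with, which atoms take part. Five of them close a ring at the saddle point: C6, N2 and O8 from `C=CC[N+:2](=[CH2:6])[O-:8]`, C1 and C4 from `C[C:1]#[C:4]C=O`. In the drawn structures C6 is a methylene carbon doubly bonded to the positively charged N2, and O8 carries the negative charge. C1 bears a methyl group and C4 an aldehyde group. Two bonds form: C6-C4 is a new bond, and O8-C1 is a new bond. C6-N2 drops to a single bond, and the triple bond C4-C1 is a double bond in `C=CC[N:2]1[CH2:6][C:4](C=O)=[C:1](C)[O:8]1`, where the formal charges are gone. The allyl group on N2 stays as it is.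

How high is the saddle point, and counted from where? A convention must be fixed before any number can be read: what follows is electronic energy at B3LYP-D3(BJ)/def2-SVP in the gas phase wherever nothing else is named, with each barrier counted from the separated molecules. On the geometries optimised there, the calculation finds a 1.6 kcal/mol barrier in electronic energy above the separated molecules at B3LYP-D3(BJ)/def2-SVP in the gas phase. What lies on the other side? The ring product comes with a -60.0 kcal/mol reaction energy in electronic energy between the separate, relaxed molecules of the two sides at B3LYP-D3(BJ)/def2-SVP in the gas phase.

Is that barrier a property of the molecules or of the level? The only way to ask is to keep the same optimised structures and evaluate them again. With a second level in the same basis set, the result is a 0.2 kcal/mol barrier in electronic energy above the separated molecules at PBE0-D3(BJ)/def2-SVP//B3LYP-D3(BJ)/def2-SVP in the gas phase. Set against the geometry's own level, going from B3LYP-D3(BJ)/def2-SVP to PBE0-D3(BJ)/def2-SVP//B3LYP-D3(BJ)/def2-SVP, in electronic energy in the gas phase, lowers the barrier, counted from the separated molecules, by 1.4 kcal/mol. For the product side this level returns a -67.6 kcal/mol reaction energy in electronic energy between the separate, relaxed molecules of the two sides at PBE0-D3(BJ)/def2-SVP//B3LYP-D3(BJ)/def2-SVP in the gas phase.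

And what does the third level say, which differs in both parts of its name? The single points there yield a 9.3 kcal/mol barrier in electronic energy above the separated molecules at ωB97X-D/def2-TZVP//B3LYP-D3(BJ)/def2-SVP in the gas phase. The product side comes out as a -58.3 kcal/mol reaction energy in electronic energy between the separate, relaxed molecules of the two sides at ωB97X-D/def2-TZVP//B3LYP-D3(BJ)/def2-SVP in the gas phase. As for the barrier against the starting level, going from B3LYP-D3(BJ)/def2-SVP to ωB97X-D/def2-TZVP//B3LYP-D3(BJ)/def2-SVP, in electronic energy in the gas phase, raises the barrier, counted from the separated molecules, by 7.7 kcal/mol.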